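Let us put the step on the board: `O=[C:5]([N:6]=[N+:8]=[N-:2])[C:9]1(C2CCC2)CC1>>[N:2]#[N:8].O=[C:5]=[N:6][C:9]1(C2CCC2)CC1`.

C9-N6 has to form, and C9-C5 and N6-N8 have to break. C5-N6 rises to a double bond and N8-N2 rises to a triple bond. In the reactant C5 carries the oxygen, N6 and C9, and the chain N6, N8, N2 is the azide group. In the product C5 is bound to the oxygen and N6 alone, and N6 is bound to C9. So C9 leaves C5 and lands on N6, while N8 and N2 depart as dinitrogen. The group that moves is a three-membered ring carrying a four-membered ring. The step drawn here, read from left to right, is a Curtius rearrangement.

How high is the saddle point that separates these structures? And when we say "the barrier", which number do we mean, given that one saddle point can be quoted in several kinds of energy?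

Let us agree on our terms: unless something else is named, an energy here is an electronic energy at ωB97M-V/def2-TZVP on geometries from B3LYP-D3(BJ)/def2-SVP in the gas phase, and a barrier is counted from the reactant at its lowest located minimum. On that footing the calculation gives a barrier of 31.1 kcal/mol in electronic energy above the reactant at its lowest located minimum at ωB97M-V/def2-TZVP//B3LYP-D3(BJ)/def2-SVP in the gas phase. This bare number is where we start, and now we walk through the kinds of energy one at a time, leaving the saddle point itself untouched.

Zero-point energy comes in next, and our board now carries a barrier of 28.0 kcal/mol in electronic energy with zero-point energy above the reactant at its lowest located minimum at ωB97M-V/def2-TZVP//B3LYP-D3(BJ)/def2-SVP in the gas phase. Enthalpy is the next column, with a barrier of 28.5 kcal/mol in enthalpy above the reactant at its lowest located minimum at ωB97M-V/def2-TZVP//B3LYP-D3(BJ)/def2-SVP in the gas phase.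

Then comes the quantity we reach for when we talk about rates. The free energy of activation is the difference in Gibbs free energy between the transition state and the reactant, the quantity that enters the rate constant in transition state theory. For this quantity the calculation arrives at a barrier of 27.1 kcal/mol in free energy (harmonic, 1 atm) above the reactant at its lowest located minimum at ωB97M-V/def2-TZVP//B3LYP-D3(BJ)/def2-SVP in the gas phase.

What happens when we change the treatment of the low modes? That treatment brings us to a barrier of 27.4 kcal/mol in free energy (low modes after Grimme, 1 atm) above the reactant at its lowest located minimum at ωB97M-V/def2-TZVP//B3LYP-D3(BJ)/def2-SVP in the gas phase.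

One choice remains on our board, the standard state. Switching it in the harmonic column gives a barrier of 27.1 kcal/mol in free energy (harmonic, 1 M) above the reactant at its lowest located minimum at ωB97M-V/def2-TZVP//B3LYP-D3(BJ)/def2-SVP in the gas phase. Switching it in the other column gives a barrier of 27.4 kcal/mol in free energy (low modes after Grimme, 1 M) above the reactant at its lowest located minimum at ωB97M-V/def2-TZVP//B3LYP-D3(BJ)/def2-SVP in the gas phase.

Where does the step lead, with dinitrogen and the isocyanate as its products?

The step has a reaction energy in electronic energy between the minima at the two ends of the path at B3LYP-D3(BJ)/def2-SVP in the gas phase that comes to -44.3 kcal/mol. The step shows a reaction energy in electronic energy between the minima at the two ends of the path at ωB97M-V/def2-TZVP//B3LYP-D3(BJ)/def2-SVP in the gas phase that comes to -52.3 kcal/mol.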